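Notes to self on this decarboxylation. What the forecaster could see: the drawn structures and the list of bonds that change. What it could not see: any number from the calculation.

The step as drawn is `[H]/N=[C:4](/N)[C:1](=O)[OH:7]>>O=[C:1]=[O:7].[H]/N=[CH:4]/N`. C1 carries a doubly bonded oxygen and the hydroxyl oxygen O7, which holds H7. C1 is also joined to C4, and C4 carries two nitrogens. The products are `O=[C:1]=[O:7]` and `[H]/N=[CH:4]/N`. C4-H7 forms while O7-H7 and C1-C4 break, and C1-O7 gains double-bond character. The reacting atoms form a ring of four atoms at the transition state.

The forecaster reasoned that nothing would relay the hydrogen. The forecaster expected H7 to cross the small ring directly and only with difficulty. The forecaster judged this step to be among the most demanding concerted steps a neutral closed-shell molecule can undergo. The forecaster also reasoned that the nitrogens on C4 would make that carbon a poor acceptor for a hydrogen leaving oxygen with protonic character. The carboxyl group was thought to offer limited relief. The barrier should then be like those of acid decarboxylations that shift hydrogen to carbon. At the saddle point the forecaster expected a stretched C1-C4 and an elongated O7-H7, with H7 about midway to C4. The forecaster reasoned that bond breaking and bond making would be equally advanced there. The forecaster pictured the carboxyl fragment as only partly linearized. The forecaster concluded that the transition state would be central.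

Now the calculation, with energies before geometry. The convention for these notes: what follows is electronic energy at ωB97M-V/def2-TZVP on geometries from B3LYP-D3(BJ)/def2-SVP in the gas phase wherever nothing else is named, with each barrier counted from the minimum at the reactant end of the path. The calculation gives a barrier of 71.9 kcal/mol in electronic energy above the minimum at the reactant end of the path at ωB97M-V/def2-TZVP//B3LYP-D3(BJ)/def2-SVP in the gas phase. The blind forecast of 64.0 kcal/mol for the barrier in electronic energy above the minimum at the reactant end of the path at ωB97M-V/def2-TZVP//B3LYP-D3(BJ)/def2-SVP in the gas phase was 7.9 kcal/mol too low. Across the whole step there is a reaction energy of -14.1 kcal/mol in electronic energy between the minima at the two ends of the path at ωB97M-V/def2-TZVP//B3LYP-D3(BJ)/def2-SVP in the gas phase.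

Next, the geometry. On the oxygen side the path runs from an O7-H7 distance of 0.97 Å at the reactant end of the path to an O7-H7 distance of 1.33 Å at the transition state. The forecast of 1.30 Å for O7-H7 was 0.03 Å too short, which counts as a hit. The carbon-carbon bond has a C1-C4 distance of 1.53 Å at the reactant end of the path and then a C1-C4 distance of 1.93 Å at the transition state. The forecast of 2.05 Å for C1-C4 was 0.12 Å too long, which counts as a hit. For the new bond to carbon, the optimised structures have a C4-H7 distance of 1.38 Å and then a C4-H7 distance of 1.11 Å at the product end of the path.

The motion across the saddle point has a single imaginary frequency of 1966i cm-1. C4-H7 makes up 55% of the stretching of the three forming and breaking bonds in the imaginary mode; O7-H7 makes up 44% of the stretching of the three forming and breaking bonds in the imaginary mode; C1-C4 makes up 1% of the stretching of the three forming and breaking bonds in the imaginary mode.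

Then the question of how far each bond has come. Definitions to keep in mind: the charges are IAO charges and the bond orders are of Wiberg's kind, in the IAO basis, at B3LYP-D3(BJ)/def2-SVP. The saddle point carries a C4-H7 bond order of 0.35 at the transition state, an O7-H7 bond order of 0.28 and a C1-C4 bond order of 0.40. For the carbon-oxygen bond inside the new carbon dioxide unit there is a C1-O7 bond order of 1.42. C4-H7 has made 38% of its change in bond order; O7-H7 has made 66% of its change in bond order; C1-C4 has made 56% of its change in bond order. By this measure bond breaking is ahead of bond making, against the forecast that they would be equally advanced. On average the three forming and breaking bonds stand at 53% of their change in bond order. At the transition state, C4-H7 is less advanced than O7-H7. Along the path the bonds change in one stage, with a synchronicity of 0.85 at the transition state. On where the saddle point sits, the blind forecast that the transition state would be central holds: the saddle point is central.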